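Which bonds have to be made and broken between the labelled atoms in `O=C1CC[N+:5](=[CH2:4])[N-:8]1.CCC[CH:3]=[CH2:6]>>CCC[C@H:3]1[N:8]2C(=O)CC[N:5]2[CH2:4][CH2:6]1`, and what barrier does this step carry?

The step drawn here, read from left to right, is a 1,3-dipolar cycloaddition of an azomethine imine to an alkene.

C4-C6 and N8-C3 are the two bonds to make. What gives way is a double bond in each molecule: C4-N5 drops to a single bond, and C6-C3 drops to a single bond. The dipole is `[CH2:4]=[N+:5]1CCC(=O)[N-:8]1`, a five-membered ring of N5, N8, a carbonyl carbon and two methylene carbons. N8 carries the negative charge and is bonded to N5 and to the carbonyl carbon; N5 carries the positive charge and bears C4, a methylene end outside the ring. The alkene is `[CH2:6]=[CH:3]CCC`: C6 is its terminal methylene carbon, and C3 carries one hydrogen and the propyl group. In `CCC[C@@H:3]1[CH2:6][CH2:4][N:5]2CCC(=O)[N:8]12` a new five-membered ring runs through C3, N8, N5, C4 and C6 and shares both nitrogens with the old ring. Both nitrogens are neutral there, N8 bears C3, and C3 is a stereocentre that keeps its propyl group.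

Geometries from B3LYP-D3(BJ)/def2-SVP; on them electronic energies in the gas phase, barriers from the separated molecules. +4.7 kcal/mol: by so much this step's barrier moves from B3LYP-D3(BJ)/def2-SVP, 3.2 kcal/mol, to ωB97M-V/def2-TZVP, 7.9 kcal/mol. In its class, 339 steps computed alike, the same change comes to +5.8 kcal/mol in the median and to between +4.4 kcal/mol and +7.4 kcal/mol in eight of ten: this step lies inside that span. Take the barrier at B3LYP-D3(BJ)/def2-SVP of a next step computed alike and add the median of its class; the barrier at ωB97M-V/def2-TZVP should lie within 1.6 kcal/mol of that: in the class itself that held for eight of ten or more of the steps. Two distances for this step: 4.7 kcal/mol between its barriers at B3LYP-D3(BJ)/def2-SVP and at ωB97M-V/def2-TZVP as they stand, 1.1 kcal/mol once the median is added (9.0 kcal/mol): the latter is within the allowance. The 339 steps counted do not include this step.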